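`CC(C)O/[C:5](=[C:8](\C)[N-:2][N+:9]#[C:6]C)[CH3:3]`

Question: for the step drawn below, how high is the barrier at each of three levels of theory, and how far do those barriers differ?

Answer. Start with the reacting atoms in the reactant. C5 carries the isopropyl ether oxygen and a methyl group, C3, which holds H3. The C5-C8 bond is drawn double, and C8 carries a methyl group of its own and N2. N2 bears a formal negative charge and is joined to N9, which bears a formal positive charge. The N9-C6 bond is drawn triple, and C6 carries the remaining methyl group. The reaction as drawn is `CC(C)O/[C:5](=[C:8](\C)[N-:2][N+:9]#[C:6]C)[CH3:3]>>CC(C)O[C:5](/[C:8](C)=[N:2]\[N:9]=[CH:6]\C)=[CH2:3]`. Comparing the two sides, the H3-C3 bond breaks and the H3-C6 bond forms. C3-C5 rises to a double bond, C8-N2 rises to a double bond, N9-C6 drops to a double bond, and C5-C8 drops to a single bond.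

As drawn, from left to right, this step is a [1,6] shift of hydrogen from a methyl group, cis to the dipole on the far carbon of the vinyl group, to the nitrile carbon of an N-vinyl nitrile imine, giving an azine. This shift is one of two rival steps of this nitrile imine, and this calculation does not show it to beat the other, ring closure to a 4H-pyrazole.

The saddle point and the minima on both sides were optimised at B3LYP-D3(BJ)/def2-SVP in the gas phase. The other two levels, B3LYP-D3(BJ)/6-31G(d) and B3LYP-D3(BJ)/def2-TZVP, are single points on those geometries. What does each single-point level do to the barrier for carrying H3 from C3 to C6, and how high is that barrier at each level? What follows is electronic energy at B3LYP-D3(BJ)/def2-SVP in the gas phase, with each barrier counted from the minimum at the reactant end of the path, wherever nothing else is named.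

Taking the basis sets in turn, from B3LYP-D3(BJ)/def2-SVP to B3LYP-D3(BJ)/6-31G(d)//B3LYP-D3(BJ)/def2-SVP the barrier, counted from the minimum at the reactant end of the path, moves by 0.8 kcal/mol: the two values count as about the same; both barriers are in electronic energy in the gas phase. Then comes the remaining basis set: from B3LYP-D3(BJ)/def2-SVP to B3LYP-D3(BJ)/def2-TZVP//B3LYP-D3(BJ)/def2-SVP the barrier, counted from the minimum at the reactant end of the path, moves by 0.9 kcal/mol: the two values count as about the same; both barriers are in electronic energy in the gas phase.

Now for the barriers themselves, starting from the level of the geometries. On the geometries optimised at B3LYP-D3(BJ)/def2-SVP, the saddle point's and those of the minima on both sides, the barrier in electronic energy above the minimum at the reactant end of the path in the gas phase comes to 16.9 kcal/mol at B3LYP-D3(BJ)/def2-SVP, 16.1 kcal/mol at B3LYP-D3(BJ)/6-31G(d) and 17.8 kcal/mol at B3LYP-D3(BJ)/def2-TZVP.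

What separates the two ends of the path, the nitrile imine and the azine? At the level of the geometries, the calculation finds a reaction energy that comes to -25.1 kcal/mol in electronic energy between the minima at the two ends of the path at B3LYP-D3(BJ)/def2-SVP in the gas phase. The first single-point level gives a reaction energy that comes to -27.3 kcal/mol in electronic energy between the minima at the two ends of the path at B3LYP-D3(BJ)/6-31G(d)//B3LYP-D3(BJ)/def2-SVP in the gas phase. With the remaining basis set comes a reaction energy that comes to -26.6 kcal/mol in electronic energy between the minima at the two ends of the path at B3LYP-D3(BJ)/def2-TZVP//B3LYP-D3(BJ)/def2-SVP in the gas phase.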